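Student: Here is the step `CCC[C:9]#[C:4][CH2:2][O:6][C:1](C)=[CH2:8]>>CCC[C:9]([CH2:8][C:1](C)=[O:6])=[C:4]=[CH2:2]`. How far does its barrier differ from one level of theory to another?

Tutor: Start with the bonds that have to be made and broken: C8-C9 forms and O6-C2 breaks. Read the reactant along its chain. C8 is the methylene end of the carbon-carbon double bond, and C1 at the other end of it carries a methyl group and O6. O6 is joined to C2, a methylene group attached to C4. C4 and C9 share the triple bond, and C9 bears the propyl chain. Further changes stand in the drawing: C1-O6 rises to a double bond, C8-C1 drops to a single bond, C2-C4 rises to a double bond and C4-C9 drops to a double bond. As drawn, from left to right, this step is a propargyl Claisen-type [3,3]-sigmatropic rearrangement to an allene.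

At the saddle point the reacting atoms form a ring of six atoms: C8, C1, O6, C2, C4 and C9. That saddle point and the minima on both sides were optimised at B3LYP-D3(BJ)/def2-SVP, in the gas phase. Every other level here is a single point on those structures. What does each of those levels do to the barrier? What barrier does each one give? And what reaction energy goes with each?

For the energies, unless something else is named, barriers are counted from the reactant at its lowest located minimum and given in electronic energy, in the gas phase, at B3LYP-D3(BJ)/def2-SVP.

Begin with the dispersion term. At B3LYP-D3(BJ)/def2-SVP, in electronic energy, the D3(BJ) dispersion term lowers the barrier, counted from the reactant at its lowest located minimum, by 4.9 kcal/mol. Now turn to a different functional and a different basis set. With B3LYP-D3(BJ)/def2-SVP as the reference, M06-2X/def2-TZVP//B3LYP-D3(BJ)/def2-SVP gives a barrier, counted from the reactant at its lowest located minimum, that is 6.3 kcal/mol higher, in electronic energy in the gas phase. One further functional and basis set remain. With B3LYP-D3(BJ)/def2-SVP as the reference, ωB97X-D/6-311+G(d,p)//B3LYP-D3(BJ)/def2-SVP gives a barrier, counted from the reactant at its lowest located minimum, that is 3.8 kcal/mol higher, in electronic energy in the gas phase.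

For the barriers themselves, the barrier in electronic energy above the reactant at its lowest located minimum in the gas phase, always with the saddle point and the minima on both sides as optimised at B3LYP-D3(BJ)/def2-SVP, comes to 27.1 kcal/mol at B3LYP-D3(BJ)/def2-SVP, 32.0 kcal/mol at B3LYP/def2-SVP, 33.4 kcal/mol at M06-2X/def2-TZVP and 30.9 kcal/mol at ωB97X-D/6-311+G(d,p).

The remaining question concerns the two ends of the path, the reactant and the product. The level of the geometry assigns a -23.6 kcal/mol reaction energy between the reactant and the product, each at its lowest located minimum, in electronic energy at B3LYP-D3(BJ)/def2-SVP in the gas phase. Next comes a -19.9 kcal/mol reaction energy between the reactant and the product, each at its lowest located minimum, in electronic energy at B3LYP/def2-SVP//B3LYP-D3(BJ)/def2-SVP in the gas phase. Then there is a -18.7 kcal/mol reaction energy between the reactant and the product, each at its lowest located minimum, in electronic energy at M06-2X/def2-TZVP//B3LYP-D3(BJ)/def2-SVP in the gas phase. The fourth level brings a -24.7 kcal/mol reaction energy between the reactant and the product, each at its lowest located minimum, in electronic energy at ωB97X-D/6-311+G(d,p)//B3LYP-D3(BJ)/def2-SVP in the gas phase.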